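Question: what does the barrier of the hydrogen shift `COC[C@@H:2](C)/[CH:5]=[CH:4]\[CH:7]=[CH2:3]>>COC/[C:2](C)=[CH:5]/[CH:4]=[CH:7]\[CH3:3]` amount to, and how does the figure depend on the level of theory?

Read the reactant `COC[C@@H:2](C)/[CH:5]=[CH:4]\[CH:7]=[CH2:3]` as drawn. C2 carries the migrating hydrogen H2, a methyl group and a methoxymethyl group, and it is joined to C5. From C5 the chain runs through C4 and C7 to C3, a terminal methylene end. In the step H2-C2 breaks and H2-C3 forms. C2-C5 rises to a double bond and C5-C4 drops to a single bond. C4-C7 rises to a double bond and C7-C3 drops to a single bond. The product is `COC/[C:2](C)=[CH:5]/[CH:4]=[CH:7]\[CH3:3]`.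

The forecaster reasoned that a hydrogen shift across a cis diene is allowed but costly, since the strong bond to hydrogen would be only partly compensated at the saddle point. It reasoned that the breaking bond is tertiary and somewhat weaker, and that the receiving methylene end would bring no penalty. The barrier was therefore expected somewhat below that of the unsubstituted parent. For the reaction energy, the forecaster argued that the double bonds move inward and gain alkyl groups with conjugation retained. It expected a more stable product, and it thought that the cis arrangements would take a little back.

A convention comes before any energy: unless something else is named, an energy here is an electronic energy at ωB97M-V/def2-TZVP on geometries from B3LYP-D3(BJ)/def2-SVP in the gas phase, and a barrier is counted from the reactant at its lowest located minimum. For this step the calculation gives a barrier of 38.7 kcal/mol in electronic energy above the reactant at its lowest located minimum at ωB97M-V/def2-TZVP//B3LYP-D3(BJ)/def2-SVP in the gas phase. On the height of the climb, the blind forecast of 33.0 kcal/mol for the barrier in electronic energy above the reactant at its lowest located minimum at ωB97M-V/def2-TZVP//B3LYP-D3(BJ)/def2-SVP in the gas phase came out 5.7 kcal/mol too low. The blind forecast of -5.0 kcal/mol for the reaction energy in electronic energy between the separate, relaxed molecules of the two sides at ωB97M-V/def2-TZVP//B3LYP-D3(BJ)/def2-SVP in the gas phase came out 1.0 kcal/mol too low, which counts as a hit.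

Now the same geometries at the other levels: with the saddle point and the minima on both sides kept as optimised at B3LYP-D3(BJ)/def2-SVP, the barrier in electronic energy above the reactant at its lowest located minimum in the gas phase comes to 35.0 kcal/mol at B3LYP-D3(BJ)/def2-SVP, 38.9 kcal/mol at B3LYP/6-31G(d), 38.2 kcal/mol at M06-2X/def2-TZVP and 38.7 kcal/mol at ωB97M-V/def2-TZVP. Against the geometry's own level, going from B3LYP-D3(BJ)/def2-SVP to B3LYP/6-31G(d)//B3LYP-D3(BJ)/def2-SVP, in electronic energy in the gas phase, raises the barrier, counted from the reactant at its lowest located minimum, by 3.8 kcal/mol. Likewise, going from B3LYP-D3(BJ)/def2-SVP to M06-2X/def2-TZVP//B3LYP-D3(BJ)/def2-SVP, in electronic energy in the gas phase, raises the barrier, counted from the reactant at its lowest located minimum, by 3.1 kcal/mol.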